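`CC(C)O[C:6]1=[CH:9][C:3](=O)[C@@H:5]1C`

An isopropoxy group sits through its oxygen on C6 and a methyl group on the neighbouring C5 of `CC(C)O[C:6]1=[CH:9][C:3](=O)[C@@H:5]1C`; C5 bears one hydrogen as well and is the stereogenic centre. C3 is the carbonyl carbon, bonded to C5 on one side and to C9 on the other, and C9 bears one hydrogen and a double bond to C6. The molecule is a ketone whose ring holds four carbon atoms and one carbon-carbon double bond. In the reaction C3-C5 breaks and the ring opens. In the same step C9-C6 drops to a single bond, while C3-C9 and C6-C5 each rise to a double bond. The product `CC(C)O/[C:6]([CH:9]=[C:3]=O)=[CH:5]/C` has no ring: it is an open chain that ends in a ketene, with C3 now bearing double bonds to C9 and to its oxygen. C6 now bears the isopropoxy group and a double bond to C5, and C5 has become an alkene carbon that bears the methyl group and one hydrogen.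

Of this reaction's class 40 reactions are computed by us and summarised on a card (the numbers of one class's reactions, counted together); each is, as drawn, an electrocyclic ring opening of a cyclobutenone to a vinylketene; these reactions all start from a 4-methylcyclobutenone with a group at position 3; of each the card counts the path that forms the new stereogenic double bond in the (E) form. Electronic energies throughout, at ωB97M-V/def2-TZVP//B3LYP-D3(BJ)/def2-SVP in the gas phase; barriers are measured from the minimum at the reactant end of the path. The card's barriers: median 31.4 kcal/mol; eight in ten from 28.8 kcal/mol to 32.1 kcal/mol. Tried on its own members, each left out in turn, the median of the others misses the calculated barrier by 1.0 kcal/mol on the mean; 78% of these estimates lie within two kcal/mol. Estimated from the other members alone, this reaction's barrier is 31.4 kcal/mol. The barrier that the calculation finds for this reaction is 30.4 kcal/mol. That lies inside the span of the card's middle eight tenths. The estimate is 1.0 kcal/mol too high; this miss is about as large as the card's mean error, 1.0 kcal/mol. At the saddle point, in eight of ten of the card's reactions C3-C5 measures between 2.09 Å and 2.14 Å; the card's estimate is 2.11 Å, the calculated length 2.16 Å.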